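Start with the groups that sit on the atoms that react, and read them off the drawing: `C/[C:8](=[N:7]\C1CC1)[N-:6][N+:5]#[C:9]c1cccc(Cl)c1>>C[c:8]1[n:7](C2CC2)[c:9](-c2cccc(Cl)c2)[n:5][n:6]1`.

The step drawn here, read from left to right, is a ring closure of an N-imidoyl nitrile imine to a 4H-1,2,4-triazole.

What do you find at C8? A methyl group, a double bond to N7 and a single bond to N6. What does N7 carry beyond C8? A cyclopropyl group. Now look along the chain from C8. N6 bears the formal negative charge and is bonded to N5, which bears the formal positive charge. N5 is joined by a triple bond to C9, and C9 carries a benzene ring with a chlorine atom in the meta position. Count from N7 through C8, N6 and N5 to C9 and you have five atoms in an open chain.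

Which bond has to form? C9-N7, and it closes the chain on itself. What happens to the bonds in between? C8-N7 drops to a single bond, N6-C8 rises to a double bond, and C9-N5, drawn triple in the reactant, is drawn double in the product. The product is a neutral molecule with a new five-membered ring, and both formal charges have gone. N7 now bears the cyclopropyl group and bonds to both C8 and C9, while C9 bears its aryl group and bonds to both N5 and N7.

Both barriers are electronic energies in the gas phase, counted from the reactant at its lowest located minimum, on geometries from B3LYP-D3(BJ)/def2-SVP.

From B3LYP/def2-SVP to B3LYP-D3(BJ)/def2-SVP this step's barrier goes from 7.6 kcal/mol to 4.8 kcal/mol: by -2.8 kcal/mol.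

The moves of 65 steps computed alike in its class have the median -1.5 kcal/mol; between -1.7 kcal/mol and -1.1 kcal/mol fall eight of ten moves: this step lies under the lower end of that span.

On a next step computed alike the B3LYP/def2-SVP barrier and the class's median together estimate the barrier that B3LYP-D3(BJ)/def2-SVP would give, allowance 0.4 kcal/mol: the sum lay that near in eight of ten or more of the steps counted.

Left as it stands, this step's 7.6 kcal/mol at B3LYP/def2-SVP lies 2.8 kcal/mol from its barrier at B3LYP-D3(BJ)/def2-SVP; the class's median added gives a sum of 6.1 kcal/mol, 1.3 kcal/mol away: outside the allowance.

The 65 steps counted do not include this step.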